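Let us begin with what the forecaster could see, and what not. It had the structures, the bonds that change, the level and the medium, and it had no number of the calculation. You get the same drawing now, so read it along with me: `C/[CH:4]=[O+:1]/[O-:7].O=[N+]([O-])/[CH:3]=[CH:8]/C1CC1>>C[C@@H:4]1[O:1][O:7][C@H:8](C2CC2)[C@H:3]1[N+](=O)[O-]`. As drawn, from left to right, this step is a 1,3-dipolar cycloaddition of a carbonyl oxide to an alkene. Partner A is `C/[CH:4]=[O+:1]/[O-:7]`, which bears O1, C4 and O7, and partner B is `O=[N+]([O-])/[CH:3]=[CH:8]/C1CC1`, which bears C3 and C8.

What can you read off the drawing before anyone computes anything? In partner A, O1 stands between C4 and O7, and C4 carries a methyl group. In partner B, C3 carries the nitro group and C8 carries the cyclopropyl group. Two bonds form, C4-C3 and O7-C8. C4-O1 drops to a single bond, and C3-C8 drops to a single bond. The product, as drawn, carries a five-membered ring with two neighbouring oxygens in it.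

Now follow the reasoning that came from those structures alone. The forecaster reasoned that the terminal oxygen O7 was the nucleophilic end of partner A. It argued that the nitro group would pull electron density from C3 and leave C8 as the electrophilic position of partner B. What should come of that? The forecaster expected the O7-C8 contact to lead at the transition state. It expected C4-C3 to lag, since C3 would become nucleophilic only as charge built up upon attack at C8. It thought the cyclopropyl group on C8 would encourage the oxygen bond further. And how early, how high? The forecaster reasoned that partner A was highly reactive and that this addition would be strongly exothermic. It concluded that the transition state should be early and that both forming bonds should still be long. It guessed a height for the barrier and a length for each forming bond.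

Now open the calculation. The transition state treated here is the exo one, and the optimised structure has a single imaginary frequency of 191i cm-1. You have two distances to check, so take them one at a time. The carbon-carbon contact comes first, with a C4-C3 distance of 2.52 Å at the transition state. The forecast of 2.55 Å for C4-C3 is 0.03 Å longer than the calculated value and counts as a hit. Now the oxygen-carbon contact, with an O7-C8 distance of 2.23 Å. The forecast of 2.02 Å for O7-C8 is 0.21 Å shorter than the calculated value. And where do these two contacts end up? The finished ring has a C4-C3 distance of 1.54 Å at the product end of the path and an O7-C8 distance of 1.43 Å.

Distances alone give you only part of the answer, so ask next how far the bonding has come. The charges are IAO charges and the bond orders are of Wiberg's kind, in the IAO basis, at B3LYP-D3(BJ)/def2-SVP. The saddle point has C4-C3 with a bond order of 0.16 at the transition state and O7-C8 with a bond order of 0.24. On the two bonds drawn double in the reactants you read C4-O1 with a bond order of 1.44 and C3-C8 with a bond order of 1.53. The two forming bonds have made 20% of their change in bond order on average. The blind forecast that the transition state would be early holds: this is an early transition state.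

What does the motion across the saddle look like? In that motion, C4-C3 makes up 49% of the stretching of the two forming bonds in the imaginary mode, and O7-C8 makes up 51% of the stretching of the two forming bonds in the imaginary mode. The calculation also reports a synchronicity of 0.81 at the transition state.

Which pair of frontier orbitals stands closer? The gap from the HOMO of partner B to the LUMO of partner A at B3LYP-D3(BJ)/def2-SVP, 5.6 eV, is larger than the gap from the HOMO of partner A to the LUMO of partner B at B3LYP-D3(BJ)/def2-SVP, 3.9 eV. And where does the charge go? Partner A has given up 0.06 e of charge at the transition state, and partner B has taken up 0.06 e of charge at the transition state.

Now you are ready for energies, so fix the convention. Energies are given in electronic energy at ωB97M-V/def2-TZVP//B3LYP-D3(BJ)/def2-SVP in the gas phase, unless something else is named, and a barrier is counted from the separated molecules. What does it cost to bend each partner into its saddle-point shape? The electronic distortion energy of partner B at B3LYP-D3(BJ)/def2-SVP in the gas phase, 4.2 kcal/mol, is larger than that of partner A, 2.8 kcal/mol. Against that cost stands an electronic interaction energy of -18.3 kcal/mol between the two distorted partners at the transition state at B3LYP-D3(BJ)/def2-SVP in the gas phase.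

How does the whole step come out? The calculation gives a -65.5 kcal/mol reaction energy in electronic energy between the separate, relaxed molecules of the two sides at ωB97M-V/def2-TZVP//B3LYP-D3(BJ)/def2-SVP in the gas phase. And the climb? The saddle point comes with a barrier of 6.4 kcal/mol in electronic energy above the complex of the two partners at ωB97M-V/def2-TZVP//B3LYP-D3(BJ)/def2-SVP in the gas phase. The same saddle point also carries a barrier of -7.0 kcal/mol in electronic energy above the separated molecules at ωB97M-V/def2-TZVP//B3LYP-D3(BJ)/def2-SVP in the gas phase. The blind forecast of 6.5 kcal/mol for the barrier in electronic energy above the separated molecules at ωB97M-V/def2-TZVP//B3LYP-D3(BJ)/def2-SVP in the gas phase lies 13.5 kcal/mol over the calculated value. The minus sign means that the saddle point lies below the separated molecules, which first bind to a complex 13.4 kcal/mol below them.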